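`COCC(C)(C)[C@:9]1([Cl:2])[N:3]=[N:5]1`

Notes to self. On C9 of `COCC(C)(C)[C@:9]1([Cl:2])[N:3]=[N:5]1` sit a chlorine, Cl2, and a carbon that bears two methyl groups and a methoxymethyl group. The step as drawn: `COCC(C)(C)[C@:9]1([Cl:2])[N:3]=[N:5]1>>COCC(C)(C)[C:9][Cl:2].[N:3]#[N:5]`. The step drawn here, read from left to right, is a loss of dinitrogen from a diazirine to a carbene.

C9 also closes a three-membered ring with N3 and N5, which are joined by a double bond and carry nothing else. C9 has no hydrogen. The ether oxygen of the side chain lies three bonds from C9. Two bonds break, C9-N3 and C9-N5, and no new bond between atoms forms. The two nitrogens leave as `[N:3]#[N:5]`, where N3-N5 is drawn as a triple bond. What remains is `COCC(C)(C)[C:9][Cl:2]`: C9 now has two neighbours, Cl2 and the side-chain carbon, and the ring is gone. No atom on either side carries a formal charge as drawn.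

The structures are the gas-phase ones throughout, and a solvent model is laid on them in single-point calculations; a barrier is counted from the reactant at its lowest located minimum; one level serves throughout, B3LYP-D3(BJ)/def2-SVP, and the energies are electronic. This step's barrier stands at 36.4 kcal/mol in a conductor-like polarizable continuum model of acetonitrile and at 37.2 kcal/mol in the SMD (solvation model based on density) continuum model of acetonitrile, a shift of +0.8 kcal/mol with the change of model. In the class as counted, 105 steps, the median of the shifts is +0.6 kcal/mol, and +0.1 kcal/mol to +1.0 kcal/mol is the span of eight in ten; this step is one of the counted; it lies within that span. When a further step of the class is taken up, add 0.6 kcal/mol to the value in the conductor-like model of acetonitrile, and the result estimates that step's barrier in the SMD model of acetonitrile, plus or minus 0.5 kcal/mol, the span's greatest distance from the median; the margin takes up the spread of the shift: how near a continuum model comes to a real solvent is another matter; at 0.5 kcal/mol the margin is over half of the median's 0.6 kcal/mol: the rule says which way the barrier shifts rather than how far. With this step's own numbers the rule reads 36.4 kcal/mol plus 0.6 kcal/mol, or 37.0 kcal/mol, while the SMD model of acetonitrile gives 37.2 kcal/mol, a distance of 0.2 kcal/mol, inside the margin; had nothing been added, 0.8 kcal/mol would lie between the two.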